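Bonds to be made and broken in `C[C:4](/[CH:5]=[C:9](/C(F)(F)F)[CH:2]=[CH2:1])=[C:7]=O>>C[C:4]1=[CH:5][C:9](C(F)(F)F)=[CH:2][CH2:1][C:7]1=O`: C7-C1 is the one to make, and none has to break outright. The step drawn here, read from left to right, is a six-electron ring closure of a dienylketene to a cyclohexa-2,4-dienone. The reactant `[CH2:1]=[CH:2]/[C:9](=[CH:5]\[C:4](C)=[C:7]=O)C(F)(F)F` is an open chain with a ketene at one end and a methylene group at the other. C7 is the ketene carbon, double-bonded to oxygen and to C4, and C4 also carries a methyl group. A single bond runs from C4 to C5, C5-C9 is a double bond, C9 carries the trifluoromethyl group, a single bond joins C9 to C2, and C2-C1 is the terminal double bond. C7-C1 forms and closes the chain into the six-membered carbon ring of `C[C:4]1=[CH:5][C:9](C(F)(F)F)=[CH:2][CH2:1][C:7]1=O`, made up of C7, C4, C5, C9, C2 and C1. C7-C4, C5-C9 and C2-C1 each drop to a single bond, and C4-C5 and C9-C2 each rise to a double bond. C7 is now a ring carbonyl carbon bonded to C1, and C1 is a ring methylene carbon. Both barriers are electronic energies in the gas phase, counted from the reactant at its lowest located minimum, on geometries from B3LYP-D3(BJ)/def2-SVP. Between B3LYP-D3(BJ)/def2-SVP and ωB97M-V/def2-TZVP this step's barrier moves by +2.5 kcal/mol: from 8.3 kcal/mol to 10.8 kcal/mol. Its class, 115 steps computed alike, has a median of +2.8 kcal/mol for that change, with eight of ten from +2.0 kcal/mol to +3.5 kcal/mol: this step lies inside that span. The barrier at ωB97M-V/def2-TZVP of a next step computed alike is estimated by its barrier at B3LYP-D3(BJ)/def2-SVP with the class's median added, give or take 0.8 kcal/mol: of the steps counted, eight of ten or more bear that out. Taken as it is, this step's barrier at B3LYP-D3(BJ)/def2-SVP misses the one at ωB97M-V/def2-TZVP by 2.5 kcal/mol; once the median is added the distance is 0.3 kcal/mol (the sum: 11.1 kcal/mol): within the allowance. The 115 steps counted include this step.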